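The diene `F/[CH:4]=[CH:7]/[CH:5]=[CH2:6]` carries a fluorine on C4, one end of its carbon chain, while its other end, C6, is an unsubstituted methylene end. The aldehyde `c1coc(C[CH:3]=[O:9])c1` has its carbonyl carbon C3 joined to a furylmethyl group, and O9 is the carbonyl oxygen. The step as drawn reads `F/[CH:4]=[CH:7]/[CH:5]=[CH2:6].c1coc(C[CH:3]=[O:9])c1>>F[C@@H:4]1[CH:7]=[CH:5][CH2:6][O:9][C@@H:3]1Cc1ccco1`. C4-C3 forms and C6-O9 forms, which closes a six-membered ring containing the oxygen. C3-O9 drops to a single bond, C4-C7 and C5-C6 each drop to a single bond, and C7-C5 rises to a double bond. The step drawn here, read from left to right, is a hetero-Diels-Alder reaction of a diene with a heterodienophile.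

The forecaster reasoned that the aldehyde was plain and unactivated. It reasoned that the diene carried no strong donor. It thought the terminal fluorine would make the diene a poorer donor to the carbonyl group. The forecaster expected a carbonyl partner to demand a barrier above those of activated alkene partners, and it thought the fluorine penalty would add to that. For the overall energy change, the forecaster reasoned that two pi bonds would be traded for two sigma bonds. It judged the carbon-oxygen exchange to be less favourable than the all-carbon case. It thought the lost diene conjugation would count against the step. It expected the fluorine on a saturated carbon to be mildly stabilizing, and it expected a moderately exothermic step.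

For what follows, here the level is ωB97M-V/def2-TZVP//B3LYP-D3(BJ)/def2-SVP in the gas phase, energies are told in electronic energy and a barrier is measured from the separated molecules, save where something else is named. The saddle point is endo, and the reacting atoms form a ring of six atoms there. The calculation arrives at a 25.0 kcal/mol barrier at ωB97M-V/def2-TZVP//B3LYP-D3(BJ)/def2-SVP in the gas phase, in electronic energy, above the separated molecules. The blind forecast of 30.0 kcal/mol for the barrier in electronic energy above the separated molecules at ωB97M-V/def2-TZVP//B3LYP-D3(BJ)/def2-SVP in the gas phase lies 5.0 kcal/mol over the calculated value.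

The same saddle point carries other numbers once the kind of energy is changed. With zero-point energy included, the figure is a 27.2 kcal/mol barrier at ωB97M-V/def2-TZVP//B3LYP-D3(BJ)/def2-SVP in the gas phase, in electronic energy with zero-point energy, above the separated molecules. Enthalpy comes next, with a 26.1 kcal/mol barrier at ωB97M-V/def2-TZVP//B3LYP-D3(BJ)/def2-SVP in the gas phase, in enthalpy, above the separated molecules. The harmonic treatment of free energy gives a 41.3 kcal/mol barrier at ωB97M-V/def2-TZVP//B3LYP-D3(BJ)/def2-SVP in the gas phase, in free energy (harmonic, 1 atm), above the separated molecules. The treatment of low modes after Grimme places each vibration's entropy between that of a harmonic oscillator and that of a free rotor, the softer the vibration the closer to the rotor, while zero-point energy and enthalpy stay harmonic. That treatment yields a 41.6 kcal/mol barrier at ωB97M-V/def2-TZVP//B3LYP-D3(BJ)/def2-SVP in the gas phase, in free energy (low modes after Grimme, 1 atm), above the separated molecules. A change of standard state gives a 39.4 kcal/mol barrier at ωB97M-V/def2-TZVP//B3LYP-D3(BJ)/def2-SVP in the gas phase, in free energy (harmonic, 1 M), above the separated molecules and a 39.7 kcal/mol barrier at ωB97M-V/def2-TZVP//B3LYP-D3(BJ)/def2-SVP in the gas phase, in free energy (low modes after Grimme, 1 M), above the separated molecules.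

The geometries can also be kept while the level of theory is varied: the barrier in electronic energy above the separated molecules in the gas phase, always with the saddle point and the minima on both sides as optimised at B3LYP-D3(BJ)/def2-SVP, comes to 19.4 kcal/mol at B3LYP-D3(BJ)/def2-SVP, 27.1 kcal/mol at B3LYP/6-31G(d), 18.3 kcal/mol at B3LYP-D3(BJ)/6-31G(d), 20.9 kcal/mol at PBE0-D3(BJ)/def2-TZVP and 25.0 kcal/mol at ωB97M-V/def2-TZVP. Three comparisons with the level of the geometries complete this part. First, set against B3LYP-D3(BJ)/def2-SVP, B3LYP/6-31G(d)//B3LYP-D3(BJ)/def2-SVP raises the barrier, counted from the separated molecules, by 7.7 kcal/mol; both barriers are in electronic energy in the gas phase. Next, set against B3LYP-D3(BJ)/def2-SVP, B3LYP-D3(BJ)/6-31G(d)//B3LYP-D3(BJ)/def2-SVP lowers the barrier, counted from the separated molecules, by 1.1 kcal/mol; both barriers are in electronic energy in the gas phase. Finally, set against B3LYP-D3(BJ)/def2-SVP, PBE0-D3(BJ)/def2-TZVP//B3LYP-D3(BJ)/def2-SVP raises the barrier, counted from the separated molecules, by 1.5 kcal/mol; both barriers are in electronic energy in the gas phase.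

The path ends in the dihydropyran ring. The calculation records a reaction energy of -22.8 kcal/mol at ωB97M-V/def2-TZVP//B3LYP-D3(BJ)/def2-SVP in the gas phase, in electronic energy, between the minima at the two ends of the path. The geometry's own level shows a reaction energy of -20.7 kcal/mol at B3LYP-D3(BJ)/def2-SVP in the gas phase, in electronic energy, between the minima at the two ends of the path. The free molecules give a reaction energy of -28.1 kcal/mol at ωB97M-V/def2-TZVP//B3LYP-D3(BJ)/def2-SVP in the gas phase, in electronic energy, between the separate, relaxed molecules of the two sides. The blind forecast of -20.0 kcal/mol for the reaction energy in electronic energy between the separate, relaxed molecules of the two sides at ωB97M-V/def2-TZVP//B3LYP-D3(BJ)/def2-SVP in the gas phase lies 8.1 kcal/mol over the calculated value.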